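What does this nitrile oxide do with this acetoxy-substituted cyclopentene, and how high is the barrier on the way?

Start with the groups that sit on and next to the reacting atoms, in the reaction as drawn: `C[C:4]#[N+:1][O-:2].CC(=O)O[C:5]1=[CH:3]CCC1>>CC(=O)O[C@@:5]12CCC[C@@H:3]1[O:2][N:1]=[C:4]2C`. In the nitrile oxide, C4 carries a methyl group and is joined by a triple bond to N1, and N1 is joined to O2. N1 bears a formal positive charge and O2 a formal negative charge. That gives a straight chain of three atoms with a carbon at one end and an oxygen at the other. The other partner is a ring of five carbons with one double bond, C5-C3. C5 carries the acetoxy group through its ester oxygen. C3 carries one hydrogen. Three methylene groups complete the ring, one of them next to C5 and one next to C3.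

Now read the product, `CC(=O)O[C@@:5]12CCC[C@@H:3]1[O:2][N:1]=[C:4]2C`. C4 is bonded to C5, and O2 is bonded to C3, so the two ends of the chain have added across the two ends of the double bond. The methyl group is still on C4, and the acetoxy group is still on C5. C5 now has four neighbours and no hydrogen, while C3 has kept its hydrogen and gained O2 as a neighbour. N1 stands between O2 and C4, and the formal charges are gone. The ester carbonyl and the three methylene groups are drawn as they were. The product holds two rings that share C5-C3: the old carbon ring and a new one that contains O2, N1 and C4.

Both new bonds, C4-C5 and O2-C3, form in the same step. At the saddle point of that step, the reacting atoms C4, N1, O2, C3 and C5 form a ring of five atoms. What remains is the height of that saddle point.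

Energies are electronic, at B3LYP-D3(BJ)/def2-SVP; the barrier is counted from the complex of the two partners; each number in a solvent rests on single points at the gas-phase geometries and is set against the gas phase; 0.5 kcal/mol or less counts as about the same. For this step the calculation finds a barrier of 17.7 kcal/mol in the gas phase. In the conductor-like model acetonitrile raises the barrier by 0.5 kcal/mol and toluene raises it by 0.2 kcal/mol: both count as about the same as in the gas phase. In SMD acetonitrile raises the barrier by 0.7 kcal/mol and toluene raises it by 0.8 kcal/mol. The two continuum models part most for toluene: SMD gives a barrier 0.6 kcal/mol higher than the conductor-like model. Charges are IAO charges. The labelled atoms are C4, N1 and O2 of the nitrile oxide and the ring carbons C5 and C3, and at them C4-C5 and O2-C3 form, C4-N1 drops to a double bond and C5-C3 drops to a single bond. At the transition state the labelled atoms bear 0.22 e less charge, signs aside, than at the reactant end of the path. Take 100 steps computed alike whose labelled atoms bear over 0.10 e less charge, signs aside, at the transition state: acetonitrile in the conductor-like model lowers the barrier in 31 of them, leaves it about the same in 35 and raises it in 34; this step is among the 35 with about the same barrier; in SMD acetonitrile raises this step's barrier.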